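`COC(=O)[C:1]1=[C:7]([Si](C)(C)C)[CH2:9][C:5](=[O:6])[CH2:4]1`

Let us start with what stands on the board. The reactant has a ring of five atoms. C1 carries the ester group and C7 carries the trimethylsilyl group, and these two carbons share the ring double bond. C4 is a methylene carbon joined to C1, and C9 is a methylene carbon joined to C7. Between those two methylene carbons sits C5, the ketone carbon, with its oxygen O6. Written out with labels, the reaction on the board is `COC(=O)[C:1]1=[C:7]([Si](C)(C)C)[CH2:9][C:5](=[O:6])[CH2:4]1>>COC(=O)[C:1]([C:7]([Si](C)(C)C)=[CH2:9])=[CH2:4].[C-:5]#[O+:6]`.

As drawn, from left to right, this step is a cheletropic loss of carbon monoxide from a cyclic ketone to a diene.

Now we read across the arrow. C9-C5 and C4-C5 break, and C5 leaves with O6 as carbon monoxide. C9-C7 and C1-C4 each rise to a double bond, while C7-C1 drops to a single bond. C5-O6 goes from the double bond of the ketone to the triple bond of carbon monoxide.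

What should we look for, working from these structures alone? Here we have a blind forecast to hand. The forecaster reasoned, mistakenly, that the ester on C1 would delocalize the electron density developing as C4-C5 loosens (density on C4 can spread to C7, but not into a group on C1, the middle carbon of that allyl unit). It expected C4-C5 to run slightly ahead for that reason. It thought the trimethylsilyl group on C7 would be a weaker stabilizer, so C9-C5 should lag a little. The forecaster judged the step to be thermally demanding and guessed a value for its barrier. It expected the step to be uphill in electronic energy, so the transition state should be late, with both bonds stretched and some bonding left in each. The forecaster pictured one smooth stage through a single transition state.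

With those questions on the board, we turn to the calculation. In what follows, the level is B3LYP-D3(BJ)/def2-SVP in the gas phase and the energies are given in electronic energy, unless something else is named; a barrier is counted from the minimum at the reactant end of the path. Charges are IAO charges and bond orders are Wiberg bond orders in the IAO basis.

Our eyes go to the two ring bonds at C5, so we put them up at the opening of the stretch. 1% into the stretch of the path in which the bonds change, the electronic energy at B3LYP-D3(BJ)/def2-SVP in the gas phase stands at 16.2 kcal/mol above the minimum at the reactant end of the path; C9-C5 is 1.59 Å long (bond order 0.90), C4-C5 is 1.56 Å long (0.92).

Where does the transition state lie on this stretch? The transition state lies at 54% of the stretch of the path in which the bonds change. The blind forecast that the transition state would be late holds: judged by how far the bond changes have come, the transition state is late.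

What do the two ring bonds look like at that saddle point? 54% into the stretch of the path in which the bonds change, the electronic energy at B3LYP-D3(BJ)/def2-SVP in the gas phase stands at 54.4 kcal/mol above the minimum at the reactant end of the path; C9-C5 is 2.19 Å long (bond order 0.36), C4-C5 is 2.10 Å long (0.42).

And how high is the saddle point? It carries a 54.4 kcal/mol barrier in electronic energy above the minimum at the reactant end of the path at B3LYP-D3(BJ)/def2-SVP in the gas phase. Beside it we write a 56.1 kcal/mol barrier in electronic energy above the minimum at the reactant end of the path at ωB97M-V/def2-TZVP//B3LYP-D3(BJ)/def2-SVP in the gas phase. As for the height of the climb, the blind forecast of 52.0 kcal/mol for the barrier in electronic energy above the minimum at the reactant end of the path at B3LYP-D3(BJ)/def2-SVP in the gas phase was 2.4 kcal/mol too low.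

Do the two ring bonds change together or one after the other? We take each in turn. C9-C5 is half changed at 45% of the stretch of the path in which the bonds change. C4-C5 is half changed at 49% of that stretch. On the sequence of these two ring bonds, the blind forecast that C4-C5 would change before C9-C5 along the path has the numbers leaning against it: they put C9-C5 ahead, both here and at the saddle point, though not by enough on every measure for a firm call. The forecast that the path would run in one stage holds: along the path the bonds change in one stage.

Past the saddle point we look once more at the same two ring bonds, to see what still ties C5 to the chain of four carbons. 76% into the stretch of the path in which the bonds change, the electronic energy at B3LYP-D3(BJ)/def2-SVP in the gas phase stands at 48.5 kcal/mol above the minimum at the reactant end of the path; C9-C5 is 2.44 Å long (bond order 0.14), C4-C5 is 2.37 Å long (0.16).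

At 76% of that stretch the path is not yet at its end: the energy there lies 17.0 kcal/mol above the minimum at the product end of the path. The whole step comes out with a 31.5 kcal/mol reaction energy in electronic energy between the minima at the two ends of the path at B3LYP-D3(BJ)/def2-SVP in the gas phase. For steps of this kind the more reliable ωB97M-V/def2-TZVP puts the reaction energy about 4 kcal/mol lower than B3LYP-D3(BJ)/def2-SVP does, which would make it about +28 kcal/mol for this step.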